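`COC[C:2]1=[CH:9][C:4](=O)[C@@H:8]1[Si](C)(C)C>>COC/[C:2]([CH:9]=[C:4]=O)=[CH:8]\[Si](C)(C)C`

`C[Si](C)(C)[C@@H:8]1[C:4](=O)[CH:9]=[C:2]1C1CC1>>C[Si](C)(C)/[CH:8]=[C:2](\C1CC1)[CH:9]=[C:4]=O`

Read from left to right, both reactions drawn here are of one class: each is an electrocyclic ring opening of a cyclobutenone to a vinylketene.

The single change between the two structures is the group on C2: a methoxymethyl group in the methoxymethyl member, a cyclopropyl group in the cyclopropyl member. The rest of the two reactants is identical. Each reactant is a cyclobutenone, a four-membered carbocycle that holds one carbon-carbon double bond and one ketone. The ring runs through C2, C9, C4 and C8. C2 is double-bonded to C9, which carries a hydrogen; C4 is the carbonyl carbon; C8 is a saturated carbon with a hydrogen and a trimethylsilyl group, and its bond to C2 closes the ring. In both members the C4-C8 bond breaks, and no new connection between atoms forms. C4-C9 rises to a double bond, C2-C8 rises to a double bond, and C9-C2 drops to a single bond. The varied group therefore sits on a reacting atom: C2 is neither end of the breaking bond, but it is bonded to C8, which is one end, and its own two ring bonds change order. Each product is an open-chain vinylketene, with the ketene unit of C9, C4 and oxygen on C2, and C2 double-bonded to C8, which keeps the trimethylsilyl group.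

One set of geometries, from B3LYP-D3(BJ)/def2-SVP, serves both levels; every barrier below is an electronic energy in the gas phase; which barrier is the lower is said only for gaps over 1.0 kcal/mol; a barrier means, for both members, the height above the reactant at its lowest located minimum. At M06-2X/def2-TZVP the barrier is 27.9 kcal/mol for the methoxymethyl member and 27.1 kcal/mol for the cyclopropyl member, a gap of 0.8 kcal/mol: too close to call. At ωB97M-V/def2-TZVP, the methoxymethyl member has a barrier of 28.9 kcal/mol and the cyclopropyl member one of 27.5 kcal/mol: the two lie 1.4 kcal/mol apart, and the cyclopropyl member has the lower barrier. Set against M06-2X/def2-TZVP, ωB97M-V/def2-TZVP moves the methoxymethyl member's barrier by +1.0 kcal/mol and the cyclopropyl member's by +0.4 kcal/mol; the cyclopropyl member's barrier less the methoxymethyl member's makes a gap of -0.8 kcal/mol before the change and of -1.4 kcal/mol after, a move of 0.6 kcal/mol. With 350 pairs of 307 reactions of this class counted, a single barrier moves by a median of 0.8 kcal/mol, the gap of a pair by a median of 0.2 kcal/mol, signs left aside; eight of ten gaps stay within 0.4 kcal/mol; among the 223 pairs with a called gap at M06-2X/def2-TZVP the order is the same at ωB97M-V/def2-TZVP for 205, the other way round for none and too close to call for 18; the count takes in this pair too. With a further pair of the class in view, the gap at M06-2X/def2-TZVP carries over to ωB97M-V/def2-TZVP as it is, within 0.4 kcal/mol in eight cases of ten; the barriers themselves move at least twice as far: 0.8 kcal/mol in the median against 0.2 kcal/mol; these numbers are on the change of level alone, not on how true either level is. With 0.6 kcal/mol, the move of this pair's gap lies beyond the allowance of 0.4 kcal/mol; and an order that cannot be called at M06-2X/def2-TZVP is called at ωB97M-V/def2-TZVP: the lower barrier is the cyclopropyl member's.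

How often such an estimate holds was counted on some computed cases of the class; for further cases it may hold less often.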